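Which bonds have to be made and which have to be broken in `Cl[C:2]#[N+:4][N-:5]c1ccccc1.C[C@H](C(F)F)[CH:3]=[O:6]>>C[C@H](C(F)F)[C@H:3]1[N:5](c2ccccc2)[N:4]=[C:2](Cl)[O:6]1`?

Two bonds have to be made, C2-O6 and N5-C3. The step drawn here, read from left to right, is a 1,3-dipolar cycloaddition of a nitrile imine to a carbonyl group. Let us take the molecules one at a time. On the left stands `Cl[C:2]#[N+:4][N-:5]c1ccccc1`, an open chain of C2, N4 and N5. C2 carries a chlorine atom and is joined to N4 by a triple bond. N4 bears a formal positive charge, and N5 bears a formal negative charge and a phenyl group. Its partner is the aldehyde `C[C@@H]([CH:3]=[O:6])C(F)F`. In this molecule C3 carries one hydrogen and is double-bonded to O6. The other neighbour of C3 is a stereocentre, a carbon holding a methyl group, a difluoromethyl group and a hydrogen. On the right stands one molecule, `C[C@H](C(F)F)[C@@H:3]1[O:6][C:2](Cl)=[N:4][N:5]1c1ccccc1`, which has no formal charges. Its ring has five atoms: C3, N5, N4, C2 and O6.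

Now to the second half of the question. No bond is lost outright, and no atom leaves its partner. O6-C3 drops to a single bond. C2-N4 is triple on the left and double on the right. In the product, C2 holds the chlorine atom, with O6 as its new neighbour. N5 holds the phenyl group, with C3 as its new neighbour. C3 holds its hydrogen and the side chain with the difluoromethyl group, and it is drawn as a stereocentre of defined configuration.

The energies are electronic, in the gas phase; a reaction energy is the difference between the separate, relaxed molecules of the two sides; the two levels differ in how the energy is computed, not in the structures: the geometries are those of B3LYP-D3(BJ)/def2-SVP. For this step the calculation gives a reaction energy of -57.2 kcal/mol at B3LYP-D3(BJ)/def2-SVP and of -50.4 kcal/mol at B3LYP-D3(BJ)/def2-TZVP: the reaction energy shifts by +6.8 kcal/mol. In this class, with 80 steps counted, the same change of level shifts the reaction energy by +6.3 kcal/mol in the median, by +5.3 kcal/mol to +7.9 kcal/mol in eight of ten; not among those counted, this step lies inside that span. Given a further step of the class, the estimate of the reaction energy at B3LYP-D3(BJ)/def2-TZVP is the value at B3LYP-D3(BJ)/def2-SVP plus 6.3 kcal/mol, usually to within 1.6 kcal/mol (how far that span reaches from its median); such a margin covers the move from one level to the other and says nothing of the error left at the second. This step by the rule: -57.2 kcal/mol plus 6.3 kcal/mol comes to -50.9 kcal/mol; the value computed at B3LYP-D3(BJ)/def2-TZVP is -50.4 kcal/mol; the difference, 0.5 kcal/mol, is inside the margin; if the 6.3 kcal/mol is left out, the gap comes to 6.8 kcal/mol.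

How often such an estimate holds was counted on some computed cases of the class; for further cases it may hold less often.

This step's reaction energy is better taken from ωB97M-V/def2-TZVP, which on the same geometries gives -64.1 kcal/mol.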